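Start with the ring of atoms in which the bonds change, and read it off the reaction as drawn: `c1csc([C:2]#[N+:1][O-:8])c1.C1CC1[C:7]#[CH:6]>>c1csc(-[c:2]2[n:1][o:8][c:7](C3CC3)[cH:6]2)c1`. The step drawn here, read from left to right, is a 1,3-dipolar cycloaddition of a nitrile oxide to an alkyne.

On the left, `[O-:8][N+:1]#[C:2]c1cccs1` has a thiophene ring on C2, and C2 is triple-bonded to N1, which carries O8; N1 bears a formal plus charge and O8 a formal minus charge. Its partner, `[CH:6]#[C:7]C1CC1`, has the cyclopropyl group on C7 and a hydrogen on C6, with a triple bond between those two carbons. Two bonds form, C2-C6 and O8-C7. At the saddle point the reacting atoms C2, N1, O8, C7 and C6 form a ring of five atoms. In the product, `c1csc(-[c:2]2[cH:6][c:7](C3CC3)[o:8][n:1]2)c1`, the thiophene ring stays on C2 and the cyclopropyl group stays on C7.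

The saddle point and the minima on both sides were optimised at B3LYP-D3(BJ)/def2-SVP, and every other level here is a single point on those geometries. Handed a barrier for this step, I want to know the level behind it. How high is the barrier at the geometry's own level? What do the single points give on the same structures? How far apart do the numbers lie?

Unless something else is named, an energy here is an electronic energy at B3LYP-D3(BJ)/def2-SVP in the gas phase and a barrier is counted from the separated molecules. This step has a 10.6 kcal/mol barrier at B3LYP-D3(BJ)/def2-SVP in the gas phase, in electronic energy, above the separated molecules. The single point with a second basis set gives an 8.5 kcal/mol barrier at B3LYP-D3(BJ)/6-31G(d)//B3LYP-D3(BJ)/def2-SVP in the gas phase, in electronic energy, above the separated molecules. The single point with its own functional and basis set gives a 12.6 kcal/mol barrier at PBE0-D3(BJ)/def2-TZVP//B3LYP-D3(BJ)/def2-SVP in the gas phase, in electronic energy, above the separated molecules.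

Now the energy of the whole conversion, from the two starting molecules to the finished product. The geometry's own level gives a reaction energy of -82.4 kcal/mol at B3LYP-D3(BJ)/def2-SVP in the gas phase, in electronic energy, between the separate, relaxed molecules of the two sides. The first single point gives a reaction energy of -86.4 kcal/mol at B3LYP-D3(BJ)/6-31G(d)//B3LYP-D3(BJ)/def2-SVP in the gas phase, in electronic energy, between the separate, relaxed molecules of the two sides. The second gives a reaction energy of -86.2 kcal/mol at PBE0-D3(BJ)/def2-TZVP//B3LYP-D3(BJ)/def2-SVP in the gas phase, in electronic energy, between the separate, relaxed molecules of the two sides.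

Back to the barrier, and to the distance of each single point from the geometry's own level. Taking them in the same order, going from B3LYP-D3(BJ)/def2-SVP to B3LYP-D3(BJ)/6-31G(d)//B3LYP-D3(BJ)/def2-SVP, in electronic energy in the gas phase, lowers the barrier, counted from the separated molecules, by 2.1 kcal/mol. Next, going from B3LYP-D3(BJ)/def2-SVP to PBE0-D3(BJ)/def2-TZVP//B3LYP-D3(BJ)/def2-SVP, in electronic energy in the gas phase, raises the barrier, counted from the separated molecules, by 2.0 kcal/mol.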